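`C[Si](C)(C)CC[C@@:3]1([O:2]C)[N:7]=[N:5]1`

Let's begin with C3-N7 and C3-N5, the two bonds that have to break in this step: `C[Si](C)(C)CC[C@@:3]1([O:2]C)[N:7]=[N:5]1>>C[Si](C)(C)CC[C:3][O:2]C.[N:7]#[N:5]`. No new bond to carbon appears anywhere in the drawing. As drawn, from left to right, this step is a loss of dinitrogen from a diazirine to a carbene.

Now read the structures with me. The reactant, `C[O:2][C:3]1(CC[Si](C)(C)C)[N:7]=[N:5]1`, holds a three-membered ring of one carbon and two nitrogens, and the two nitrogens share a double bond. What else sits on the ring carbon? C3 bears a methoxy group through O2, and it also bears a two-carbon chain that ends in a trimethylsilyl group. On the right, C3 keeps just these two groups, and N7-N5 rises to a triple bond in `N#N`.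

That leaves you with some open questions. How long do the two ring bonds get at the saddle point? How far has each one travelled there? And what does all this cost?

Take the lengths. You start with C3-N7 at 1.45 Å at the reactant end of the path and C3-N5 at 1.46 Å. Then look at the saddle point, where C3-N7 at the transition state, 1.70 Å, is shorter than C3-N5, 2.00 Å.

Lengths alone give you no scale for progress, and for that we turn to bond orders. By bond order is meant the Wiberg bond order in the IAO basis, by charge the IAO charge, at B3LYP-D3(BJ)/def2-SVP. At the saddle point the optimised structure has a C3-N7 bond order of 0.70 at the transition state, a C3-N5 bond order of 0.54 and an N7-N5 bond order of 2.30. O2-C3 is drawn single on both sides, so what does the calculation make of it? You find an O2-C3 bond order of 1.24.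

How far along is each ring bond, then? In the calculation, C3-N7 stands at 26% of its change in bond order. Likewise, C3-N5 stands at 43% of its change in bond order. Averaging the two, the two breaking bonds have made 35% of their change in bond order on average. Where does that place the saddle point between the two ends? The transition state is early. Is there any intermediate stop on the way? The calculation says that the path has a single stage.

What about the charge on C3 itself? Here you have a charge of 0.34 e on C3 at the reactant end of the path against a charge of 0.16 e on C3 at the transition state.

Now we can talk about energy. Unless something else is named, an energy here is an enthalpy at ωB97M-V/def2-TZVP on geometries from B3LYP-D3(BJ)/def2-SVP in the gas phase, and a barrier is counted from the reactant at its lowest located minimum. How high is the climb? The calculation gives a barrier of 27.6 kcal/mol in enthalpy above the reactant at its lowest located minimum at ωB97M-V/def2-TZVP//B3LYP-D3(BJ)/def2-SVP in the gas phase. And where does the step end, once the nitrogen molecule has gone? You arrive at a reaction energy in enthalpy between the separate, relaxed molecules of the two sides at ωB97M-V/def2-TZVP//B3LYP-D3(BJ)/def2-SVP in the gas phase that comes to -4.7 kcal/mol.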